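Which bonds have to be made and broken in `O=C1CC[N+:9](=[CH2:5])[N-:3]1.COC(=O)[CH:7]=[CH2:6]>>COC(=O)[C@@H:7]1[N:3]2C(=O)CC[N:9]2[CH2:5][CH2:6]1`, and what reaction energy does the step have?

Two bonds have to be made, C5-C6 and N3-C7. Neither of the other two changing bonds is lost: C5-N9 drops to a single bond, and C6-C7 drops to a single bond.

The step drawn here, read from left to right, is a 1,3-dipolar cycloaddition of an azomethine imine to an alkene.

Now take the molecules one at a time. The left-hand partner, `[CH2:5]=[N+:9]1CCC(=O)[N-:3]1`, is the azomethine imine, built on a five-membered ring. Both of its nitrogen atoms lie in that ring and carry formal charges. N9 has the positive charge and holds the methylene carbon C5 outside the ring by a double bond. N3 has the negative charge, and the ring's carbonyl group stands on it. The alkene partner, `[CH2:6]=[CH:7]C(=O)OC`, is methyl acrylate. C6 is its unsubstituted methylene end, and C7 carries the methoxycarbonyl group.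

The right-hand side has one molecule, `COC(=O)[C@H:7]1[CH2:6][CH2:5][N:9]2CCC(=O)[N:3]12`. It is a bicycle of two five-membered rings that share both nitrogen atoms. The ring new to this side runs through N3, N9, C5, C6 and C7. Neither nitrogen atom has a formal charge in this structure. C7 is a stereocentre here, with the methoxycarbonyl group on it.

A reaction energy here is the product side's energy less the reactant side's, taken between the separate, relaxed molecules of the two sides; in this class two molecules become one; energies, geometries and harmonic frequencies alike come from B3LYP-D3(BJ)/def2-SVP, gas phase. This step's reaction energy: -41.8 kcal/mol in electronic energy, -36.9 kcal/mol with zero-point energy; the correction is +4.9 kcal/mol. Every vibration keeps some energy even at absolute zero, its zero-point energy; two molecules end as one, so free motion has turned into further vibrations, and the product side holds more zero-point energy. Taking every class together, over 22,029 computed steps in which two molecules become one, none larger than 28 non-hydrogen atoms, +4.5 kcal/mol is the median correction, and from +3.4 kcal/mol to +5.6 kcal/mol lie four in five; where no class is known, add 4.5 kcal/mol to the electronic reaction energy and keep a margin of 1.1 kcal/mol. That count is mostly of cycloadditions, though, and a whole class of any kind can lie outside its margin. In this one class 238 steps are counted: median correction +4.7 kcal/mol, four fifths of them between +4.3 kcal/mol and +5.1 kcal/mol; this step lies inside that range. For a further step of the class: add 4.7 kcal/mol to its electronic reaction energy to obtain the one with zero-point energy; margin 0.4 kcal/mol, as far as that range reaches from the median; neither margin says how accurate a reaction energy is at this level: each measures the spread of the correction. On this step, by the count of molecules alone, -41.8 kcal/mol plus 4.5 kcal/mol gives -37.3 kcal/mol, 0.4 kcal/mol from the computed -36.9 kcal/mol: inside the count's margin of 1.1 kcal/mol. The class's rule, worked likewise: -41.8 kcal/mol plus 4.7 kcal/mol gives -37.1 kcal/mol, 0.2 kcal/mol from the computed -36.9 kcal/mol, inside the class's margin of 0.4 kcal/mol; on this step the class's rule is the closer of the two.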